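`c1cncc(-c2ccc([C:2]3=[CH:9][C:4](=[O:7])[C:5](=[O:8])[O:10]3)cc2)c1>>c1cncc(-c2ccc([C:2]([CH:9]=[C:4]=[O:7])=[O:10])cc2)c1.[C-:5]#[O+:8]`

`COC(=O)Oc1ccc([C:2]2=[CH:9][C:4](=[O:7])[C:5](=[O:8])[O:10]2)cc1>>COC(=O)Oc1ccc([C:2]([CH:9]=[C:4]=[O:7])=[O:10])cc1.[C-:5]#[O+:8]`

The pair shown is made of two reactions of a single class: from left to right as drawn, a loss of carbon monoxide from a furan-2,3-dione to an alpha-oxoketene each time.

One group is swapped between the two reactions: the para substituent on the benzene ring. The 3-pyridyl member has a 3-pyridyl ring there, and the methoxycarbonyloxy member has a methoxycarbonyloxy group, bonded to the benzene ring through an oxygen. The left-hand side of each reaction is one molecule, built on a five-membered ring. Its ring atoms are O10, C2, C9, C4 and C5, with the benzene ring on C2, a double bond at C9-C2, and O8 as the carbonyl oxygen on C5. The right-hand side of each is two molecules: the open-chain alpha-oxoketene, running from the benzene ring through C2, C9 and C4 to O7, and carbon monoxide, made of C5 and O8.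

Gone on the right are O10-C5 and C5-C4, the two ring bonds that hold C5, so the ring is open. No two atoms unbonded on the left are bonded on the right. O10-C2 rises to a double bond, which makes C2 a ketone carbon. C4-C9 rises to a double bond, and C9-C2 drops to a single bond. C5-O8 is drawn as a triple bond, with a formal minus charge on C5 and a formal plus charge on O8.

The swapped group sits further off from all of these atoms. On both sides it stands on the benzene carbon para to the one bonded to C2, with the benzene ring between it and C2.

For both members the reaction energy is taken between the separate, relaxed molecules of the two sides, right-hand side less left-hand side; the reaction energies compared come from the single level B3LYP-D3(BJ)/def2-SVP, for the gas phase; the four numbers rest on the structures optimised at B3LYP-D3(BJ)/def2-SVP, on which the harmonic frequencies are computed at the same level; lower means more negative or less positive, and a lower member is named only where the two differ by more than 1.0 kcal/mol; in the free energies the temperature is 298.15 K and each molecule is an ideal gas at 1 atm; where one molecule becomes two, vibration is traded for the free motion of a further molecule, and the entropy so gained puts the reaction energy in free energy below the electronic one.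

The 3-pyridyl member has a reaction energy of 22.6 kcal/mol in electronic energy, the methoxycarbonyloxy member one of 24.0 kcal/mol, so that the 3-pyridyl member lies 1.4 kcal/mol lower.

The reaction energies in free energy are 6.5 kcal/mol (the 3-pyridyl member) and 8.2 kcal/mol (the methoxycarbonyloxy member); the difference comes to 1.7 kcal/mol, and the lower value belongs to the 3-pyridyl member.

Subtracting the 3-pyridyl member's reaction energy from the methoxycarbonyloxy member's gives the energy of a formal exchange: the methoxycarbonyloxy member's reaction forwards, the 3-pyridyl member's backwards.

The shifts from electronic energy to free energy are -16.1 kcal/mol (the 3-pyridyl member) and -15.8 kcal/mol (the methoxycarbonyloxy member); the difference reads +1.4 kcal/mol in electronic energy and +1.7 kcal/mol in free energy and so changes by 0.3 kcal/mol.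

For 341 pairs from 235 reactions of the class, a pair's difference changes by a median of 0.3 kcal/mol, against 15.7 kcal/mol for a reaction energy alone, both as sizes; in eight pairs out of ten the change is 0.6 kcal/mol or less; ranking is possible in electronic energy for 196 pairs: in free energy the ranking comes out the same in 188, opposite in none, too close to call in 8; this pair was itself counted.

On a further pair from this class, the difference in free energy can be put equal to the one in electronic energy, a rule that is off by 0.6 kcal/mol or less eight times out of ten; in 188 of the 196 ranked pairs the lower member stays the same; for a single reaction energy the median shift is 15.7 kcal/mol, two times the difference's 0.3 kcal/mol or more; what is measured is the change of the kind of energy, not the error of the harmonic treatment.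

In this pair the difference changes by 0.3 kcal/mol, within the rule's 0.6 kcal/mol; the ranking is the same both times: the 3-pyridyl member lies lower in electronic energy and in free energy.

How often such an estimate holds was counted on some computed cases of the class; for further cases it may hold less often.

B3LYP-D3(BJ)/def2-SVP puts the electronic reaction energies too high: on the same geometries ωB97M-V/def2-TZVP gives +14.4 kcal/mol for the 3-pyridyl member and +15.4 kcal/mol for the methoxycarbonyloxy member.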